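Let us put the step on the board, `COC(=O)C[Se:2]C.CC(C)[C:6](=[O:7])[O:1][OH:9]>>COC(=O)C[Se@:2](C)=[O:9].CC(C)[C:6]([OH:7])=[O:1]`, and name the bonds before anything else. Se2-O9 forms, H9-O7 forms, O9-H9 breaks and O9-O1 breaks. In the same step, O1-C6 gains double-bond character and C6-O7 drops to a single bond. The step drawn here, read from left to right, is an oxidation of a selenide to the selenoxide by a peracid. Read across the arrow, O9 ends on selenium, H9 ends on O7, and O1 stays on C6.

Now, colleagues, we want the height of the saddle point on this path. Which kind of energy do we quote, and from which zero do we count? What follows is electronic energy at ωB97M-V/def2-TZVP on geometries from B3LYP-D3(BJ)/def2-SVP in the gas phase, with each barrier counted from the separated molecules, wherever nothing else is named. On that footing the calculation places the saddle point at a barrier that comes to 14.5 kcal/mol above the separated molecules, in electronic energy at ωB97M-V/def2-TZVP//B3LYP-D3(BJ)/def2-SVP in the gas phase.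

We walk through the kinds of energy one at a time. With zero-point energy included, we write down a barrier that comes to 14.3 kcal/mol above the separated molecules, in electronic energy with zero-point energy at ωB97M-V/def2-TZVP//B3LYP-D3(BJ)/def2-SVP in the gas phase. The enthalpy of activation is the heat that must go in at constant pressure to take the starting molecules to the saddle point. For this step we have a barrier that comes to 14.3 kcal/mol above the separated molecules, in enthalpy at ωB97M-V/def2-TZVP//B3LYP-D3(BJ)/def2-SVP in the gas phase.

With the harmonic treatment the saddle point stands at a barrier that comes to 27.5 kcal/mol above the separated molecules, in free energy (harmonic, 1 atm) at ωB97M-V/def2-TZVP//B3LYP-D3(BJ)/def2-SVP in the gas phase. We can also write a change of kind as a shift. At B3LYP-D3(BJ)/def2-SVP in the gas phase, free energy (harmonic, 1 atm) in place of electronic energy raises the barrier, counted from the separated molecules, by 13.0 kcal/mol. What do the low modes do? Treated after Grimme, they give a barrier that comes to 28.2 kcal/mol above the separated molecules, in free energy (low modes after Grimme, 1 atm) at ωB97M-V/def2-TZVP//B3LYP-D3(BJ)/def2-SVP in the gas phase. Then there is the standard state. With harmonic modes we now have a barrier that comes to 25.6 kcal/mol above the separated molecules, in free energy (harmonic, 1 M) at ωB97M-V/def2-TZVP//B3LYP-D3(BJ)/def2-SVP in the gas phase. With the low modes after Grimme, this standard state brings a barrier that comes to 26.3 kcal/mol above the separated molecules, in free energy (low modes after Grimme, 1 M) at ωB97M-V/def2-TZVP//B3LYP-D3(BJ)/def2-SVP in the gas phase.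

Until now every count has begun at the separated molecules. The two partners also form a complex, and that minimum at the reactant end of the path is a zero of its own. How far apart do the two zeros lie? Counted from the complex of the two partners the barrier in electronic energy at B3LYP-D3(BJ)/def2-SVP in the gas phase is 10.0 kcal/mol higher than counted from the separated molecules. One caution: in a basis of this size each partner borrows the other's basis functions once the two are close, which lowers the complex and the transition state by a few kcal/mol against the separated molecules (basis-set superposition).

We take the complex as our zero and count the same saddle point again. The calculation now has a barrier that comes to 20.7 kcal/mol above the complex of the two partners, in electronic energy at ωB97M-V/def2-TZVP//B3LYP-D3(BJ)/def2-SVP in the gas phase. With zero-point energy included, we write a barrier that comes to 19.8 kcal/mol above the complex of the two partners, in electronic energy with zero-point energy at ωB97M-V/def2-TZVP//B3LYP-D3(BJ)/def2-SVP in the gas phase. Enthalpy gives a barrier that comes to 19.2 kcal/mol above the complex of the two partners, in enthalpy at ωB97M-V/def2-TZVP//B3LYP-D3(BJ)/def2-SVP in the gas phase. Harmonic free energy gives a barrier that comes to 21.8 kcal/mol above the complex of the two partners, in free energy (harmonic, 1 atm) at ωB97M-V/def2-TZVP//B3LYP-D3(BJ)/def2-SVP in the gas phase. With the low modes after Grimme, we reach a barrier that comes to 20.9 kcal/mol above the complex of the two partners, in free energy (low modes after Grimme, 1 atm) at ωB97M-V/def2-TZVP//B3LYP-D3(BJ)/def2-SVP in the gas phase.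

Where does the step lead? The path shows a reaction energy that comes to -37.2 kcal/mol between the minima at the two ends of the path, in electronic energy at B3LYP-D3(BJ)/def2-SVP in the gas phase. The path has a reaction energy that comes to -39.3 kcal/mol between the minima at the two ends of the path, in electronic energy at ωB97M-V/def2-TZVP//B3LYP-D3(BJ)/def2-SVP in the gas phase.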